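In `CO[CH:7]=[C:9]=O.C1CO[CH:5]=[CH:4]C1>>CO[C@@H:7]1[C:9](=O)[C@H:5]2OCCC[C@@H:4]12` the left partner is methoxyketene: C7 carries a methoxy group and one hydrogen and is doubly bonded to C9, and C9 is doubly bonded to an oxygen and bears no hydrogen. The right partner is dihydropyran, a six-membered ring with a single alkene unit, made up of C5 and C4, each with one hydrogen. The ring oxygen stands directly on C5. C4 stands next to a methylene group, and a chain of three methylene groups leads from C4 back to the ring oxygen. Neither partner carries a formal charge.

Reading across the arrow, C7-C4 forms and C9-C5 forms in the same step. The new bonds therefore join the methoxy-bearing carbon to the alkene carbon that has no oxygen on it, and the carbonyl carbon to the alkene carbon that holds the ring oxygen. C7-C9 drops to a single bond, and C5-C4 drops to a single bond. No hydrogen moves, and every atom of both partners stays in the product. In that product, C7, C9, C5 and C4 make up a four-membered ring, a cyclobutanone. This ring shares the C5-C4 bond with the six-membered ring, whose oxygen remains on C5. The carbonyl group at C9 is flanked by C7, with its methoxy group, and by C5, with its ring oxygen. C4 lies across the four-membered ring from C9. The product as drawn has three stereocentres, at C7, C5 and C4.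

Each number in a solvent rests on single points at the gas-phase geometries, in electronic energy at B3LYP-D3(BJ)/def2-SVP, and is set against the gas phase; the barrier is counted from the complex of the two partners; up to 0.5 kcal/mol counts as about the same. The calculation gives this step a barrier of 15.7 kcal/mol in the gas phase. For acetonitrile, the conductor-like model lowers the barrier by 2.9 kcal/mol; SMD lowers it by 2.9 kcal/mol. For toluene, the conductor-like model lowers the barrier by 1.4 kcal/mol; SMD lowers it by 1.4 kcal/mol. In the conductor-like model the barrier comes out 1.5 kcal/mol lower in acetonitrile than in toluene. The charges are IAO charges. The labelled atoms are C7 and C9 of methoxyketene and C5 and C4 of the ring, where C7-C4 and C9-C5 form and where C7-C9 and C5-C4 each drop to a single bond. The labelled atoms bear 0.29 e less charge, whatever its sign, at the transition state than at the reactant end of the path. In every 100 steps computed alike whose labelled atoms bear over 0.10 e less charge, signs aside, at the transition state, acetonitrile in the conductor-like model lowers the barrier in 31, raises it in 31 and leaves it about the same in 38: this step belongs to the 31 with the lower barrier; in SMD acetonitrile lowers this step's barrier.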